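Take a look with me at this reaction, and read the drawing before anything else: `c1([c:8](c(nn1C)-c1ccc(F)cc1)[Cl:4])CO/N=C\c1c(n(nc1C)C)Oc1ccc(cc1)F.C[S-:6]>>[c:8]1(c(nn(C)c1CO/N=C\c1c(C)nn(c1Oc1ccc(F)cc1)C)-c1ccc(cc1)F)[S:6]C.[Cl-:4]`. What do you see around the reacting atoms? Cl4 sits on C8, an aromatic ring carbon. That ring has five members, two of them adjacent nitrogens, and one of those nitrogens carries a methyl group. One ring neighbour of C8 bears a fluorophenyl group; the other bears a methylene group whose oxygen links it to the rest of the substrate. The methanethiolate has its negative charge on S6. Which bonds change? C8-S6 forms and C8-Cl4 breaks.

What happens here is an attack by an anionic nucleophile at a halogen-bearing aromatic carbon.

So how high does the barrier lie? Is that one number or several, and what does each one count? You need a convention before you can answer: barriers start from the separated molecules, in gas-phase electronic energy, unless noted. The origin of both geometries and energies is the neural network potential OrbMol v2.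

On that footing, the calculation gives the step a 4.4 kcal/mol barrier in electronic energy above the separate molecules. One starting conformer lies behind the barrier.

Now go from the bare electronic energy to the free energy. The treatment of low modes after Grimme gives each vibration an entropy between that of a harmonic oscillator and that of a free rotor, closer to the rotor the softer the vibration, while zero-point energy and enthalpy stay harmonic. With that treatment, the same saddle point carries a 16.0 kcal/mol barrier in free energy (298 K, 1 atm, low modes after Grimme) above the separate molecules. What is the shift? On the scale of free energy, the barrier counted from the separated molecules lies 11.6 kcal/mol above its value in electronic energy.

And the zero of the count? Take the second zero you have here, and the saddle point shows a 29.2 kcal/mol barrier in electronic energy above the two partners' complex. The electronic barrier is 24.8 kcal/mol higher from the partners' complex than from the separated molecules. In free energy, that zero gives a 29.1 kcal/mol barrier in free energy above the two partners' complex.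

Where does the step lead? It has a reaction energy that comes to -30.0 kcal/mol in electronic energy between the path's two minima, the products lying together as one complex (a count from the complex of the reactants, not from the separate molecules). The potential approximates ωB97M-V with def2-TZVPD. To match DFT on steps of this kind, the energy of the saddle point was lowered by three tenths of a kcal/mol.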